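Take the drawing first, `Br[C:8]([CH:5]=[CH2:9])=[CH2:3].CC(C)CC[CH:1]=[O:6]>>CC(C)CC[C@H:1]1[CH2:3][C:8](Br)=[CH:5][CH2:9][O:6]1`, and see what sits on the reacting atoms. Bromine sits on C8, an inner carbon of the diene, right beside the methylene end C3. The other end, C9, is a methylene attached to C5, which carries one hydrogen. On the aldehyde, C1 bears a hydrogen and a branched alkyl chain, and it is double-bonded to O6.

As drawn, from left to right, this step is a hetero-Diels-Alder reaction of a diene with a heterodienophile.

Which bonds must change? C3-C1 and C9-O6 form, so two new bonds close a six-membered ring holding O6. C8-C5 rises to a double bond, while C3-C8, C5-C9 and C1-O6 each drop to a single bond. The transition state is exo, and its reacting atoms form a ring of six atoms.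

What would you expect from the structures alone? The forecaster reasoned that a carbonyl group would be a weaker partner for a diene than an electron-poor alkene. It thought the overlap at oxygen would be less favourable. With no acid or metal present, the barrier should stay high. The forecaster judged that the bromine would lower the reactivity of the diene somewhat. And the overall energy? The forecaster reasoned that trading two pi bonds for two new single bonds would make ring formation clearly downhill. It expected a smaller gain than in an all-carbon ring closure because the carbonyl pi bond given up should be strong.

Now for the energies. Energies are given in electronic energy at ωB97M-V/def2-TZVP//B3LYP-D3(BJ)/def2-SVP in the gas phase and a barrier is counted from the separated molecules, unless something else is named.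

How high is the climb, then? You can compare four levels on one set of geometries. With the saddle point and the minima on both sides kept as optimised at B3LYP-D3(BJ)/def2-SVP, the barrier in electronic energy above the separated molecules in the gas phase comes to 21.8 kcal/mol at B3LYP-D3(BJ)/def2-SVP, 24.6 kcal/mol at B3LYP-D3(BJ)/def2-TZVP, 21.7 kcal/mol at PBE0-D3(BJ)/def2-TZVP and 26.8 kcal/mol at ωB97M-V/def2-TZVP. The blind forecast of 28.0 kcal/mol for the barrier in electronic energy above the separated molecules at ωB97M-V/def2-TZVP//B3LYP-D3(BJ)/def2-SVP in the gas phase lies 1.2 kcal/mol over the calculated value and counts as a hit.

What happens against the level of the geometry itself? Take the triple-zeta basis with the same functional. Going from B3LYP-D3(BJ)/def2-SVP to B3LYP-D3(BJ)/def2-TZVP//B3LYP-D3(BJ)/def2-SVP, in electronic energy in the gas phase, raises the barrier, counted from the separated molecules, by 2.8 kcal/mol. Now change the functional as well. Going from B3LYP-D3(BJ)/def2-SVP to PBE0-D3(BJ)/def2-TZVP//B3LYP-D3(BJ)/def2-SVP, in electronic energy in the gas phase, moves the barrier, counted from the separated molecules, by 0.1 kcal/mol: the two values count as about the same.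

Where does the step lead? The calculation gives a reaction energy of -28.6 kcal/mol in electronic energy between the separate, relaxed molecules of the two sides at ωB97M-V/def2-TZVP//B3LYP-D3(BJ)/def2-SVP in the gas phase. The blind forecast of -22.0 kcal/mol for the reaction energy in electronic energy between the separate, relaxed molecules of the two sides at ωB97M-V/def2-TZVP//B3LYP-D3(BJ)/def2-SVP in the gas phase lies 6.6 kcal/mol over the calculated value. The path has a reaction energy of -25.2 kcal/mol in electronic energy between the minima at the two ends of the path at ωB97M-V/def2-TZVP//B3LYP-D3(BJ)/def2-SVP in the gas phase. You also find a reaction energy of -23.0 kcal/mol in electronic energy between the minima at the two ends of the path at B3LYP-D3(BJ)/def2-SVP in the gas phase.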